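Start with what the drawings show, and with nothing beyond them. In `O=[C:5]=[C:7](Cl)Cl` the central carbon C5 carries the oxygen, and its neighbour C7 carries two chlorine atoms. In `CC[C:3]#[C:4]Cl` the triple bond joins C3, which carries an ethyl group, to C4, which carries one chlorine atom. The reaction as drawn pairs these atoms in one particular way: `O=[C:5]=[C:7](Cl)Cl.CC[C:3]#[C:4]Cl>>CC[C:3]1=[C:4](Cl)[C:5](=O)[C:7]1(Cl)Cl`.

As drawn, from left to right, this step is a [2+2] cycloaddition of a ketene with an alkyne to a cyclobutenone.

Two bonds form, C7-C3 and C5-C4. C7-C5 drops to a single bond, and C4-C3, drawn triple in the reactant, is drawn double in the product. The ring that closes holds C3, C4, C5 and C7, four atoms as drawn, and C5 keeps its oxygen.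

What has to be known next is a height, and a height belongs to a level of theory. The saddle point and the minima on both sides were optimised at B3LYP-D3(BJ)/def2-SVP, and every other level here is a single point on those geometries. How high is the barrier at the geometry's own level? What do the other levels give for the same saddle point? And by how much does each differ? Here the level is B3LYP-D3(BJ)/def2-SVP in the gas phase, energies are told in electronic energy and a barrier is measured from the separated molecules, save where something else is named.

For the saddle point as optimised, the calculation finds a 9.4 kcal/mol barrier in electronic energy above the separated molecules at B3LYP-D3(BJ)/def2-SVP in the gas phase. Is one level enough to quote? The single points have to be read one at a time. The first returns a 15.9 kcal/mol barrier in electronic energy above the separated molecules at B3LYP/6-31G(d)//B3LYP-D3(BJ)/def2-SVP in the gas phase. The second comes to a 7.6 kcal/mol barrier in electronic energy above the separated molecules at B3LYP-D3(BJ)/6-31G(d)//B3LYP-D3(BJ)/def2-SVP in the gas phase. The third gives a 12.6 kcal/mol barrier in electronic energy above the separated molecules at M06-2X/6-311+G(d,p)//B3LYP-D3(BJ)/def2-SVP in the gas phase. The fourth yields a 16.4 kcal/mol barrier in electronic energy above the separated molecules at ωB97X-D/def2-TZVP//B3LYP-D3(BJ)/def2-SVP in the gas phase.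

What about the far end of the path, where the ring stands finished? The geometry's own level has a reaction energy of -66.3 kcal/mol in electronic energy between the separate, relaxed molecules of the two sides at B3LYP-D3(BJ)/def2-SVP in the gas phase. The same four single points follow in the same order, beginning with a reaction energy of -60.6 kcal/mol in electronic energy between the separate, relaxed molecules of the two sides at B3LYP/6-31G(d)//B3LYP-D3(BJ)/def2-SVP in the gas phase. Next stands a reaction energy of -68.6 kcal/mol in electronic energy between the separate, relaxed molecules of the two sides at B3LYP-D3(BJ)/6-31G(d)//B3LYP-D3(BJ)/def2-SVP in the gas phase. The third entry is a reaction energy of -64.3 kcal/mol in electronic energy between the separate, relaxed molecules of the two sides at M06-2X/6-311+G(d,p)//B3LYP-D3(BJ)/def2-SVP in the gas phase. The fourth entry is a reaction energy of -62.7 kcal/mol in electronic energy between the separate, relaxed molecules of the two sides at ωB97X-D/def2-TZVP//B3LYP-D3(BJ)/def2-SVP in the gas phase.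

One question remains open: how large is each shift of the barrier, taken against the geometry's own level? Keeping the same order, going from B3LYP-D3(BJ)/def2-SVP to B3LYP/6-31G(d)//B3LYP-D3(BJ)/def2-SVP, in electronic energy in the gas phase, raises the barrier, counted from the separated molecules, by 6.5 kcal/mol. Next, going from B3LYP-D3(BJ)/def2-SVP to B3LYP-D3(BJ)/6-31G(d)//B3LYP-D3(BJ)/def2-SVP, in electronic energy in the gas phase, lowers the barrier, counted from the separated molecules, by 1.8 kcal/mol. Then, going from B3LYP-D3(BJ)/def2-SVP to M06-2X/6-311+G(d,p)//B3LYP-D3(BJ)/def2-SVP, in electronic energy in the gas phase, raises the barrier, counted from the separated molecules, by 3.2 kcal/mol. And for the fourth single point, going from B3LYP-D3(BJ)/def2-SVP to ωB97X-D/def2-TZVP//B3LYP-D3(BJ)/def2-SVP, in electronic energy in the gas phase, raises the barrier, counted from the separated molecules, by 7.0 kcal/mol.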